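Start with what sits on the reacting atoms, as drawn in `COC(=O)[N-:3]/[N+:9](C)=[N:1]/C.CC(=O)O[CH:2]=[CH2:4]>>COC(=O)[N:3]1[N:9](C)[N:1](C)[CH2:4][C@@H:2]1OC(C)=O`. As drawn, from left to right, this step is a 1,3-dipolar cycloaddition of an azimine to an alkene. The nitrogen chain is `C/[N:1]=[N+:9](\C)[N-:3]C(=O)OC`. At one end stands N3, carrying the formal negative charge and a methoxycarbonyl group, bonded through its carbonyl carbon. In the middle stands N9, with a methyl group and the formal positive charge. At the other end stands N1, with a second methyl group and a double bond to N9. Neither N3 nor N1 bears a hydrogen. The alkene is vinyl acetate, `[CH2:4]=[CH:2]OC(C)=O`, and its double bond runs between C2 and C4. C2 carries one hydrogen and the acetoxy group, bonded through the ester oxygen. C4 is the unsubstituted methylene end, with two hydrogens. The labels pair the ends this way: N3, the end with the carbonyl group, goes to C2, the carbon with the acetoxy group; N1, the end with the methyl group, goes to C4. Two bonds form: N1-C4 and N3-C2. N1-N9 drops to a single bond, and C4-C2 drops to a single bond. The methoxycarbonyl and acetoxy groups take part in none of these changes. What is new in `COC(=O)[N:3]1[C@@H:2](OC(C)=O)[CH2:4][N:1](C)[N:9]1C` is a saturated five-membered ring, three nitrogens in a row closed by two carbons, with no formal charges left. C2 is now a stereocentre, drawn as one configuration, and bears N3, C4, its hydrogen and the acetoxy group. Counted from the separated molecules: electronic energies, gas phase, geometries from B3LYP-D3(BJ)/def2-SVP throughout. The barrier of this step: 3.9 kcal/mol at B3LYP-D3(BJ)/def2-SVP; 10.2 kcal/mol at B3LYP-D3(BJ)/def2-TZVP; the move, +6.3 kcal/mol. The class's own record, 162 steps computed alike: a median move of +6.4 kcal/mol, eight of ten from +4.5 kcal/mol to +7.8 kcal/mol: this step lies inside that span. A next step of this class computed alike: its barrier at B3LYP-D3(BJ)/def2-SVP plus the class's median, give or take 1.9 kcal/mol, is what to expect at B3LYP-D3(BJ)/def2-TZVP: it held in eight of ten or more of these steps. For this step too the sum came within the allowance: 10.3 kcal/mol, 0.1 kcal/mol from its barrier at B3LYP-D3(BJ)/def2-TZVP; with nothing added the two barriers lie 6.3 kcal/mol apart; this step is one of the 162 steps counted.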